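Look at the reactant with me, `O=[C:8]([CH2:3]O)[CH2:6][CH2:7][OH:4]`, and keep to the structures and nothing else. The forecaster pictured a hydrogen handed across a ring of six atoms while the carbon skeleton comes apart. The forecaster reasoned that much bonding would be given up for what comes back, and it reasoned that the product side should therefore lie well above the reactant.

What did it make of the saddle point? The forecaster concluded that a transition state for such a step should look like the products. It expected the carbon-carbon bonds to be well stretched there, and it expected the hydrogen to be largely handed over. The forecaster thought that the two hydroxyl-bearing groups would do little for the charge building up on the ketene part. The forecaster argued that the carbonyl oxygen could spread that charge out. With so much bond breaking, the forecaster expected a barrier above that of a simple elimination through a ring of this size. For C8-C3 it guessed a length at which bonding should be mostly gone. For O4-H4 it guessed an elongated bond, with H4 expected to sit close to C3.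

Now read the whole reaction yourself: `O=[C:8]([CH2:3]O)[CH2:6][CH2:7][OH:4]>>O=[C:8]=[CH2:6].O[CH3:3].[O:4]=[CH2:7]`. Which bonds change? C3-H4 forms. O4-H4 breaks, C7-C6 breaks, and C8-C3 breaks. The products are `[CH2:6]=[C:8]=O`, `[CH3:3]O` and `[CH2:7]=[O:4]`, and the six reacting atoms H4, O4, C7, C6, C8 and C3 close the ring at the saddle point.

The saddle point and the energies at B97-D3/def2-mSVP are those of the data set of Grambow, Pattanaik and Green: electronic energies in the gas phase, each side as the set optimised it, the molecules of a side together as one complex. The set checked that the motion of the imaginary mode fits the bonds that change and reports no path followed down from the saddle point. Bond orders (Wiberg, IAO basis) and IAO charges are ours, at B3LYP-D3(BJ)/def2-SVP on the set's geometries, as is any energy named at that level.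

How do the lengths compare between the pictures? In the reactant the calculation gives O4-H4 measuring 0.97 Å in the reactant, C7-C6 measuring 1.53 Å and C8-C3 measuring 1.52 Å. The saddle point shows lengths of 1.27 Å for C3-H4 and 1.40 Å for O4-H4 and 1.80 Å for C7-C6 and 2.24 Å for C8-C3 at the transition state. The vibrational analysis there gives a single imaginary frequency of 1144i cm-1.

How far has each bond come? On the hydrogen's two bonds: C3-H4 stands at 58% of its change in bond order at the transition state, and O4-H4 stands at 67% of its change in bond order. On the two carbon-carbon bonds: C8-C3 stands at 72% of its change in bond order, and C7-C6 stands at 35% of its change in bond order. Set the two side by side and you find that the bond order of C7-C6 at the transition state, 0.65, is larger than that of C8-C3, 0.27. For the ring as a whole, on average the four forming and breaking bonds stand at 58% of their change in bond order at the transition state, and the calculation gives a synchronicity of 0.87 at the transition state.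

Where does the charge sit? For the hydrogen the calculation gives 0.34 e on H4 in the reactant. At the saddle point it gives 0.22 e on H4 at the transition state and -0.21 e on C3.

How high is the climb? The calculation gives a barrier above the reactant that comes to 74.7 kcal/mol. Between the two sides it gives a reaction energy of 28.9 kcal/mol. For the way back it gives a reverse barrier of 45.8 kcal/mol above the products' complex.

Now the verdicts, one item at a time. On the height: the blind forecast of 68.0 kcal/mol for the barrier was 6.7 kcal/mol too low. On the look of the saddle point: the blind forecast that the transition state would be late does not hold: the saddle point is central. On the bond from oxygen to hydrogen: the blind forecast of 1.35 Å for O4-H4 at the transition state was 0.05 Å too short, which counts as a hit. On the bond between the carbonyl carbon and the hydroxymethyl carbon: the forecast of 2.15 Å for C8-C3 was 0.09 Å too short, which counts as a hit.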